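Of the bonds to be made and broken in `Cl[C:4]#[N+:3][N-:9]c1ccccc1.Brc1ccc([C:2]#[CH:8])cc1>>Cl[c:4]1[n:3][n:9](-c2ccccc2)[c:2](-c2ccc(Br)cc2)[cH:8]1`, none breaks outright; C4-C8 forms, and N9-C2 forms. As drawn, from left to right, this step is a 1,3-dipolar cycloaddition of a nitrile imine to an alkyne. The left side holds two molecules. One is the nitrile imine `Cl[C:4]#[N+:3][N-:9]c1ccccc1`, a chain of C4, N3 and N9 with a triple bond drawn between C4 and N3 and a single bond drawn between N3 and N9. Its formal positive charge stands on N3 and its formal negative charge on N9. Chlorine is bonded to C4, and a phenyl ring is bonded to N9. The other is the alkyne `Brc1ccc([C:2]#[CH:8])cc1`, in which a triple bond joins C2 and C8. C2 carries a benzene ring with bromine at the position para to C2, and C8, the terminal carbon, carries one hydrogen. The right side holds one molecule, the pyrazole `Cl[c:4]1[n:3][n:9](-c2ccccc2)[c:2](-c2ccc(Br)cc2)[cH:8]1`, a five-membered ring of C4, N3, N9, C2 and C8 with no formal charges and no triple bond. The new C4-C8 bond joins the chlorine-bearing carbon to the terminal carbon of the alkyne. The new N9-C2 bond joins the phenyl-bearing nitrogen to the carbon that carries the bromophenyl ring. In the ring, the hydrogen on C8 stands between the chlorine-bearing C4 and the aryl-bearing C2, and the two aryl rings stand on the neighbouring atoms N9 and C2, while N3 carries no substituent. A reaction energy is the difference between the separate, relaxed molecules of the two sides; the geometries come from B3LYP-D3(BJ)/def2-SVP and stay the same at both levels; all energies are electronic energies in the gas phase. For this step the calculation gives a reaction energy of -111.7 kcal/mol at B3LYP-D3(BJ)/def2-SVP and of -104.0 kcal/mol at B3LYP-D3(BJ)/def2-TZVP, a shift of +7.7 kcal/mol. In this class, with 384 steps counted, the median shift is +8.7 kcal/mol and eight of ten fall between +7.9 kcal/mol and +10.2 kcal/mol; this step, one of those counted, lies under that span. As to a further step of the class, the estimate of the reaction energy at B3LYP-D3(BJ)/def2-TZVP is the value at B3LYP-D3(BJ)/def2-SVP plus 8.7 kcal/mol, with a margin of 1.5 kcal/mol, as far as that span reaches from the median; that margin is on the change of level alone. On this step: -111.7 kcal/mol plus 8.7 kcal/mol gives -103.0 kcal/mol; at B3LYP-D3(BJ)/def2-TZVP the calculation gives -104.0 kcal/mol; the difference, 1.0 kcal/mol, is inside the margin; a step beyond the span's end nearer the median can still lie inside the margin, which is the span's longer side. This step's reaction energy is better taken from ωB97M-V/def2-TZVP, which on the same geometries gives -116.1 kcal/mol.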